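The ring of atoms in which the bonds change in `COC(=O)C[N+:7](=[CH2:4])[O-:1].C[C:3]([N+](=O)[O-])=[CH2:9]>>COC(=O)C[N:7]1[CH2:4][C@@:3](C)([N+](=O)[O-])[CH2:9][O:1]1` has five members at the saddle point: O1, N7, C4, C3 and C9, in that order around the ring. Two molecules supply them. In `[CH2:4]=[N+:7]([O-:1])CC(=O)OC`, N7 carries a formal positive charge and is double-bonded to the methylene carbon C4. It is also single-bonded to O1, which carries a formal negative charge. In `[CH2:9]=[C:3](C)[N+](=O)[O-]`, a double bond joins C3 to the methylene carbon C9. As drawn, from left to right, this step is a 1,3-dipolar cycloaddition of a nitrone to an alkene.

Consider what the drawn structures require. Two bonds form, and each joins one reactant to the other. C4-C3 forms between the two carbons, and O1-C9 forms between the oxygen and the alkene's methylene end. C4-N7 drops to a single bond, and C3-C9 drops to a single bond. N7-O1 is drawn as a single bond on both sides of the arrow, and the formal charges on N7 and O1 are gone in the product `COC(=O)C[N:7]1[CH2:4][C@@:3](C)([N+](=O)[O-])[CH2:9][O:1]1`. The two new bonds and the retained links close the chain O1, N7, C4, C3, C9 on itself, and the product is a saturated ring with oxygen and nitrogen as neighbours.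

The groups at the reacting atoms differ from end to end. C4 and C9 each bear two hydrogens and no other substituent, in the reactants as in the product. C3 bears a methyl group and a nitro group, attached through the nitro nitrogen. In the product, C3 has four non-hydrogen neighbours: the methyl carbon, the nitro nitrogen, C4 and C9. It is also the one stereocentre drawn. N7 bears a methylene group outside the reacting ring, and that methylene carries a methyl ester. The ester group therefore stands next to a reacting atom's substituent position, one carbon away from N7, and it stays unchanged through the step. O1 bears nothing beyond its bonds to N7 and, in the product, to C9. The transition state is exo. The drawn structures fix which bonds change, and they leave open how far those changes have gone at the saddle point. A path followed from that saddle point down to both ends addresses this.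

Energies are electronic, at B3LYP-D3(BJ)/def2-SVP in the gas phase, counted from the complex of the two partners; how far a bond has come means the share made of its change in Wiberg bond order between the path's two ends. 11.9 kcal/mol up to the saddle point, -23.6 kcal/mol from end to end of the path. The saddle point in numbers: C4-C3 2.22 Å (bond order 0.35) and O1-C9 1.94 Å (bond order 0.46). There the two forming bonds have come 40% of their way on the mean; in its class, 415 steps computed alike, the median is 39% and eight of ten lie between 30% and 42%: this step lies inside that span. These steps split at their median reaction energy, -20.9 kcal/mol: the more downhill half has its saddle points at a median of 37%, the other half at 41%: in this class the bonds have come less far at the saddle points of the more downhill steps; this step is of the more downhill half. Its class beside two others computed alike, in the order of their median reaction energies; each gives that median and the median of how far the bonds have come at the saddle points: 67 steps of the kind an allylboration of an aldehyde: -36.4 kcal/mol, 38%; this step's own class, 415 steps: -20.9 kcal/mol, 39%; 46 steps of the kind a 1,3-shift of a silyl group from nitrogen to oxygen: +9.2 kcal/mol, 51%. On a next step of this step's class allow for 9 points to either side of the class's median: eight of ten or more of its steps lie within that; less far the more downhill that next step is.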